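I start from the drawing of `N#C[C:4](=O)[CH:5]=[O:3]`. C4 is a ketone carbon. It carries a cyano group on one side and the aldehyde carbon C5 on the other. C5 holds one hydrogen and the double bond to O3. So two carbonyl groups stand next to each other, joined through C5-C4.

Now the product, `N#C[C:4](=O)[O+:3]=[CH-:5]`. Here C4 is attached to O3. C5 is attached to O3 alone, keeps its hydrogen, and bears a formal negative charge. O3 bears a formal positive charge. I read the changes off that. O3-C4 forms. C5-C4 breaks. The acyl carbon with its cyano group moves from carbon to the neighbouring oxygen.

What does the saddle point look like? The reacting atoms are O3, C4 and C5, and at the saddle point they form a ring of three atoms.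

I need an energy convention now: the level is B3LYP-D3(BJ)/def2-SVP in the gas phase and the energies are given in electronic energy, unless something else is named; a barrier is counted from the minimum at the reactant end of the path. The saddle point and the minima on both sides were optimised at this level. Every other level is a single point on those geometries.

My questions are these. How high is the climb for this shift? How much does the number move when the level changes? What does the dispersion term contribute?

I take the dispersion term to begin with. The calculation shows that at B3LYP-D3(BJ)/def2-SVP, in electronic energy, the D3(BJ) dispersion term moves the barrier, counted from the minimum at the reactant end of the path, by 0.4 kcal/mol, which counts as about the same.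

Next I change the level altogether. According to the calculation, in electronic energy in the gas phase, the change from B3LYP-D3(BJ)/def2-SVP to ωB97M-V/def2-TZVP//B3LYP-D3(BJ)/def2-SVP lowers the barrier, counted from the minimum at the reactant end of the path, by 1.8 kcal/mol.

Now the barriers themselves. The calculation finds that on the geometries optimised at B3LYP-D3(BJ)/def2-SVP, the saddle point's and those of the minima on both sides, the barrier in electronic energy above the minimum at the reactant end of the path in the gas phase comes to 68.3 kcal/mol at B3LYP-D3(BJ)/def2-SVP, 67.9 kcal/mol at B3LYP/def2-SVP and 66.5 kcal/mol at ωB97M-V/def2-TZVP.

One thing is still open: where does the product end of the path lie? At the geometry's own level the calculation gives a reaction energy in electronic energy between the minima at the two ends of the path at B3LYP-D3(BJ)/def2-SVP in the gas phase that comes to 58.1 kcal/mol. With the dispersion term left out it gives a reaction energy in electronic energy between the minima at the two ends of the path at B3LYP/def2-SVP//B3LYP-D3(BJ)/def2-SVP in the gas phase that comes to 57.9 kcal/mol. At the remaining level it gives a reaction energy in electronic energy between the minima at the two ends of the path at ωB97M-V/def2-TZVP//B3LYP-D3(BJ)/def2-SVP in the gas phase that comes to 55.0 kcal/mol.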